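The 4-fluorophenyl member: `C[SiH:5](C)[CH2:1]/[CH:4]=[CH:2]/c1ccc(F)cc1>>C[SiH:5](C)[C@@H:2](c1ccc(F)cc1)[CH:4]=[CH2:1]`. The tert-butyl member: `CC(C)(C)/[CH:2]=[CH:4]/[CH2:1][SiH:5](C)C>>CC(C)(C)[C@H:2]([SiH:5](C)C)[CH:4]=[CH2:1]`. Each of the two reactions drawn here, read from left to right, is a 1,3-silyl shift of an allylsilane.

What stays the same in both: a dimethylsilyl group, Si5 carrying two methyl groups and one hydrogen, sits on the methylene carbon C1. C1 is joined to C4, and C4 is double-bonded to C2, with the alkene drawn trans. In both members Si5-C2 forms and Si5-C1 breaks. In the same step, C4-C2 drops to a single bond and C1-C4 rises to a double bond.

One group differs between the members, and it sits on C2, directly on the atom that gains the bond to Si5. In the 4-fluorophenyl member it is a phenyl ring with fluorine para to the ring carbon bonded to C2. In the tert-butyl member it is a quaternary carbon bearing three methyl groups. C4 is the neighbour of C2 on the chain, and C1 is one atom further along.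

Each product is a terminal alkene with a vinyl group on C2. C2 now carries hydrogen, Si5, C4 and the varied group, four different substituents, and one configuration is drawn there. Si5 keeps its two methyl groups and its hydrogen.

No lower barrier is named where the two lie within 1.0 kcal/mol; both media use one set of geometries, optimised in the gas phase; the kind of energy and the level stay the same throughout: electronic energy, at B3LYP-D3(BJ)/def2-SVP; a barrier means, for both members, the height above the reactant at its lowest located minimum. The 4-fluorophenyl member comes to a barrier of 48.6 kcal/mol in the gas phase, the tert-butyl member to one of 52.1 kcal/mol, a gap of 3.5 kcal/mol with the 4-fluorophenyl member as the lower. In a conductor-like polarizable continuum model of acetonitrile, the 4-fluorophenyl member has a barrier of 47.2 kcal/mol and the tert-butyl member one of 51.6 kcal/mol: the 4-fluorophenyl member has the lower barrier, by 4.4 kcal/mol. Going from the gas phase to the conductor-like model of acetonitrile, the barrier of the 4-fluorophenyl member moves by -1.4 kcal/mol, that of the tert-butyl member by -0.5 kcal/mol; the gap, the tert-butyl member's barrier less the 4-fluorophenyl member's, goes from +3.5 kcal/mol to +4.4 kcal/mol: a move of 0.9 kcal/mol. For the 245 pairs counted in this class, which 186 reactions make up, the sizes of the moves have these medians: 1.1 kcal/mol for a barrier, 0.3 kcal/mol for a gap; for eight of ten gaps the move is 0.9 kcal/mol or less; among the 158 pairs with a called gap in the gas phase the order is the same in the conductor-like model of acetonitrile for 152, the other way round for none and too close to call for 6; this pair is one of those counted. With a further pair of the class in view, the estimate of the gap in the conductor-like model of acetonitrile is the gap in the gas phase, to within 0.9 kcal/mol in eight cases of ten; the barriers themselves move at least twice as far: 1.1 kcal/mol in the median against 0.3 kcal/mol; the 0.9 kcal/mol comes from the spread of the gaps' moves and says nothing of the error of the continuum model. Here the gap moves by 0.9 kcal/mol, which is within the allowance of 0.9 kcal/mol; the order of the two holds, with the 4-fluorophenyl member the lower in the gas phase as in the conductor-like model of acetonitrile.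

How often such an estimate holds was counted on some computed cases of the class; for further cases it may hold less often.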